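Let us start at the reactant end of the path, before any bond has started to change. Put the reaction on the board: `CC[C:6]#[N+:2][N-:5]C.CO[C:9](C)=[CH2:7]>>CC[C:6]1=[N:2][N:5](C)[CH2:7][C@:9]1(C)OC`. As drawn, from left to right, this step is a 1,3-dipolar cycloaddition of a nitrile imine to an alkene.

Read the first molecule from left to right. C6 carries an ethyl group and is joined to N2 by a triple bond. N2 has the formal plus charge and a single bond to N5. N5 has the formal minus charge and a methyl group. So you have a chain of three atoms, with C6 and N5 at its ends. Now the second molecule. C7 is a methylene end, joined by a double bond to C9, and C9 carries a methyl group and a methoxy group.

Turn to the right-hand side of the arrow and look for what is new. Two new bonds form: C6-C9 is a new bond, and N5-C7 is a new bond. Each end of the chain has met one end of the double bond. Count the ring that you see there: it has five atoms. Walk round it and you pass C6, N2, N5, C7 and C9. C9-C7 drops to a single bond. C6-N2 is drawn triple on the left of the arrow and double on the right. N2 and N5 carry no formal charge on that side. The ethyl group stays on C6, the methyl group on N5, and C9 keeps its methyl and methoxy groups.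

A word on the numbers: the setting, unless another is named: electronic energy, B3LYP-D3(BJ)/def2-SVP, the gas phase, with a barrier measured from the complex of the two partners. Also, bond orders are Wiberg bond orders in the IAO basis.

Now you follow the path forward. Where does the transition state lie? The transition state comes at 35% of the stretch of the path in which the bonds change. How high is it? The calculation finds a barrier of 14.1 kcal/mol in electronic energy above the complex of the two partners at B3LYP-D3(BJ)/def2-SVP in the gas phase. Beside it stands a barrier of 16.4 kcal/mol in electronic energy above the complex of the two partners at ωB97M-V/def2-TZVP//B3LYP-D3(BJ)/def2-SVP in the gas phase. And how far have the two forming bonds come at that saddle point? The two forming bonds have made 27% of their change in bond order at the transition state, on average: by that measure (under 40% early, over 60% late) it is early; where it lies on the way, in per cent of the stretch, is another measure. Along the path the bonds change in one stage.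

Now look at C6-C9 and N5-C7: once 48% of the stretch of the path in which the bonds change lies behind, the electronic energy at B3LYP-D3(BJ)/def2-SVP in the gas phase has come to 11.6 kcal/mol above the complex of the two partners; C6-C9 measures 2.09 Å (bond order 0.46), N5-C7 measures 2.23 Å (0.44). Stay with C6-C9 and N5-C7: once 97% of that stretch lies behind, the energy has come to -34.0 kcal/mol; C6-C9 measures 1.62 Å (bond order 0.91), N5-C7 measures 1.68 Å (0.90). The path goes on beyond the point at 97% of that stretch: the energy there is still 18.8 kcal/mol above the minimum at the product end of the path. For the step as drawn you get a -52.8 kcal/mol reaction energy in electronic energy between the minima at the two ends of the path at B3LYP-D3(BJ)/def2-SVP in the gas phase.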